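How high is the barrier for this step, and how far does that number depend on the level of theory?

Let us begin with the drawing of the step: `O=[C:6]1[CH:1]=[C:5](C(F)(F)F)[C@@H:9]1C1OCCO1>>O=[C:6]=[CH:1]/[C:5](C(F)(F)F)=[CH:9]\C1OCCO1`. On the left is a ring of four carbon atoms: C6, C1, C5 and C9. C6 carries the carbonyl oxygen, and C1 carries a hydrogen and is double-bonded to C5. C5 bears the trifluoromethyl group. C9 bears a hydrogen and a five-membered ring with two oxygen atoms, attached through the carbon that stands between those two oxygens. C9 is bonded to both C6 and C5, and that closes the four-membered ring.

Now compare the right-hand side. The ring of four carbons is gone, while the five-membered ring stays on C9. C6-C9 breaks, C6-C1 rises to a double bond, C5-C9 rises to a double bond, and C1-C5 drops to a single bond. The step drawn here, read from left to right, is an electrocyclic ring opening of a cyclobutenone to a vinylketene.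

That leaves three open questions. How high is the barrier at the level of the optimisation? What is the reaction energy there? And how far do these numbers differ at other levels? The saddle point and the minima on both sides were optimised at B3LYP-D3(BJ)/def2-SVP, and every other level here is a single point on those geometries.

Unless something else is named, an energy here is an electronic energy at B3LYP-D3(BJ)/def2-SVP in the gas phase, and a barrier is counted from the reactant at its lowest located minimum. For this step the calculation finds a 27.3 kcal/mol barrier in electronic energy above the reactant at its lowest located minimum at B3LYP-D3(BJ)/def2-SVP in the gas phase. Between the two sides of the drawing, it has a reaction energy of -4.5 kcal/mol in electronic energy between the separate, relaxed molecules of the two sides at B3LYP-D3(BJ)/def2-SVP in the gas phase.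

Take B3LYP/6-31G(d) next. Its single point yields a 28.3 kcal/mol barrier in electronic energy above the reactant at its lowest located minimum at B3LYP/6-31G(d)//B3LYP-D3(BJ)/def2-SVP in the gas phase. For the whole step, the same single point comes to a reaction energy of -3.0 kcal/mol in electronic energy between the separate, relaxed molecules of the two sides at B3LYP/6-31G(d)//B3LYP-D3(BJ)/def2-SVP in the gas phase. Set against B3LYP-D3(BJ)/def2-SVP, B3LYP/6-31G(d)//B3LYP-D3(BJ)/def2-SVP raises the barrier, counted from the reactant at its lowest located minimum, by 1.1 kcal/mol, both in electronic energy in the gas phase.

The third level is ωB97X-D/def2-TZVP. Here the saddle point lies at a 31.6 kcal/mol barrier in electronic energy above the reactant at its lowest located minimum at ωB97X-D/def2-TZVP//B3LYP-D3(BJ)/def2-SVP in the gas phase. The step as a whole carries a reaction energy of -0.9 kcal/mol in electronic energy between the separate, relaxed molecules of the two sides at ωB97X-D/def2-TZVP//B3LYP-D3(BJ)/def2-SVP in the gas phase. Set against B3LYP-D3(BJ)/def2-SVP, ωB97X-D/def2-TZVP//B3LYP-D3(BJ)/def2-SVP raises the barrier, counted from the reactant at its lowest located minimum, by 4.4 kcal/mol, both in electronic energy in the gas phase.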